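One new bond has to be made in `CCC(=O)/[CH:4]=[CH:7]/[CH2:3][O:8][C:6]#[N:2]>>CCC(=O)[C@@H:4]([CH:7]=[CH2:3])[N:2]=[C:6]=[O:8]`: N2-C4 forms. One old bond has to go: O8-C3 breaks. The step drawn here, read from left to right, is a [3,3]-sigmatropic rearrangement of an allylic cyanate or thiocyanate to an isocyanate or isothiocyanate.

The reactant, `CCC(=O)/[CH:4]=[CH:7]/[CH2:3][O:8][C:6]#[N:2]`, is an open chain with no ring in it. An ethyl ketone sits at one end, and its carbonyl carbon is bonded directly to C4. C4 carries one hydrogen and is double-bonded to C7, which also carries one hydrogen. That double bond is drawn trans, with the carbonyl carbon and C3 on opposite sides. C3 is a methylene carbon bonded to C7 and to O8. O8 links C3 to the cyanate carbon C6, and C6 ends in N2 through a triple bond. So the reacting atoms run along the chain as C4, C7, C3, O8, C6, N2, and the two atoms that have to meet, N2 and C4, are the two ends of that run.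

Four further bonds change their order. C6-O8 rises to a double bond, and C3-C7 rises to a double bond. N2-C6 drops from a triple to a double bond, and C7-C4 drops to a single bond. The carbonyl group and the ethyl group stay as drawn. At the saddle point the six reacting atoms form a ring, and the ketone's carbonyl group is s-cis to the reacting C7-C4 double bond.

The product, `[CH2:3]=[CH:7][C@@H:4]([N:2]=[C:6]=[O:8])C(=O)CC`, is again an open chain. New in it is an isocyanate group, joined to C4 through N2 and ending in O8, and a vinyl group made of C7 and a terminal C3. C4 now bears hydrogen, N2, C7 and the carbonyl carbon, four different groups, and is drawn as a stereocentre.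

Counted from the reactant at its lowest located minimum: electronic energies, gas phase, geometries from B3LYP-D3(BJ)/def2-SVP throughout. 14.1 kcal/mol at B3LYP-D3(BJ)/def2-SVP, 12.3 kcal/mol at B3LYP-D3(BJ)/def2-TZVP: this step's barrier moves by -1.8 kcal/mol between the two. Over 165 steps of the class, computed alike, that change has a median of -2.1 kcal/mol; its middle eight tenths run from -2.6 kcal/mol to -0.8 kcal/mol: this step lies inside that span. What to allow for on a next step of this class computed alike: 1.3 kcal/mol around the barrier at B3LYP-D3(BJ)/def2-SVP with the class's median added, as in eight of ten or more of these steps. This step's own sum, 12.0 kcal/mol, misses its barrier at B3LYP-D3(BJ)/def2-TZVP by 0.3 kcal/mol: within the allowance; without the median added the miss is 1.8 kcal/mol; this step is itself among the 165 steps counted.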